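In `Fc1cc(F)cc([C:4]#[N+:5][CH-:9]/[CH:6]=[CH:7]\[CH3:1])c1>>Fc1cc(F)cc(/[CH:4]=[N:5]/[CH:9]=[CH:6]\[CH:7]=[CH2:1])c1` I need one bond made and one broken: H1-C4 forms and H1-C1 breaks. The step drawn here, read from left to right, is a [1,6] shift of hydrogen from a methyl group, cis to the dipole on the far carbon of the vinyl group, to the nitrile carbon of a C-vinyl nitrile ylide, giving a 2-azatriene. Now I read the chain. C1 is the methyl carbon, and it carries H1. C1 sits on C7, C7 is double-bonded to C6, and C6 is joined to C9. C9 bears the formal negative charge and is bonded to N5, which bears the formal positive charge. C4 carries the difluorophenyl ring. In the product C1-C7 rises to a double bond, C7-C6 drops to a single bond, C6-C9 rises to a double bond, and C4-N5 drops from a triple to a double bond. That leaves me with open questions. How long are the two bonds to H1 at the saddle point? How far has each come? Does H1 carry charge with it?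

I begin with the reactant, which has H1-C1 measuring 1.10 Å at the reactant end of the path. The optimised saddle point has H1-C4 at 1.45 Å and H1-C1 at 1.29 Å at the transition state, along with a single imaginary frequency of 1056i cm-1. Now I turn to progress. By bond order is meant the Wiberg bond order in the IAO basis, by charge the IAO charge, at B3LYP-D3(BJ)/def2-SVP. H1-C1 and H1-C4 are about equally far along at the transition state. H1-C4 stands at 40% of its change in bond order at the transition state, and H1-C1 stands at 42% of its change in bond order. What about the chain between them? At the saddle point I find a C1-C7 bond order of 1.25, a C6-C9 bond order of 1.29 and a C7-C6 bond order of 1.57. Next, the moving atom. The calculation assigns a charge of 0.13 e on H1 at the reactant end of the path, and beside it a charge of 0.12 e on H1 at the transition state.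

Where does the saddle point lie between the two ends? The saddle point is central, and the path runs in one stage. I can ask about energy now. How high is the climb? Unless the sentence names something else, read every energy as electronic energy at ωB97M-V/def2-TZVP on geometries from B3LYP-D3(BJ)/def2-SVP in the gas phase and every barrier as measured from the reactant at its lowest located minimum. The calculation gives a 14.5 kcal/mol barrier in electronic energy above the reactant at its lowest located minimum at ωB97M-V/def2-TZVP//B3LYP-D3(BJ)/def2-SVP in the gas phase. Where does the step end? It ends at a reaction energy of -29.9 kcal/mol in electronic energy between the reactant and the product, each at its lowest located minimum at ωB97M-V/def2-TZVP//B3LYP-D3(BJ)/def2-SVP in the gas phase.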